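What barrier does the step `[C@H]1(c2ccccc2)c2nc(Nc3cc(OC)c(-n4cc(Cl)nc4)cc3)nc(N(C)C)c2C=CC[N:4]1CCC[CH2:9][Br:5]>>c1(N(C)C)c2C=CC[N+:4]3([CH2:9]CCC3)[C@H](c2nc(n1)Nc1ccc(-n2cnc(c2)Cl)c(c1)OC)c1ccccc1.[Br-:5]` have, and how long are N4-C9 and C9-Br5 at its transition state?

Seeing these structures, the forecaster reasoned that two neutral ends would become a cation and an anion. In kind, the step is a cyclisation in which an amine displaces bromide from its own chain. N4 carries a chain of four carbons, with C9 at its end and Br5 on C9. N4-C9 forms and C9-Br5 breaks. The product holds a new five-membered ring. The product side shows a positive charge on N4 and a bromide anion.

In the gas phase the forecaster expected nothing to ease those developing charges, so the step would have to pay for separating them. That cost should raise the barrier and should make the transition state late. The forecaster argued that closing a five-membered ring should be cheap because only a few rotors would freeze. It reasoned that the polarizable aromatic framework should also help to stabilize the separating charges. The forecaster pictured N4 flanked by a benzylic carbon with a phenyl group and an allylic methylene, and it expected a quaternary centre there to be costly. The short tether should also bend the approach away from a line, which would cost some orbital overlap. The forecaster judged that these effects would balance at one figure for the barrier. The forecaster concluded that the transition state would be product-like, with C9-Br5 stretched and N4-C9 close to its final length.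

Behind structures and energies stands the neural network potential OrbMol v2. Gas-phase free energy (1 atm, 298 K, low modes treated after Grimme) is meant, measured from the path's first minimum. The step as a whole comes with a 0.0 kcal/mol reaction energy, from start to end of the path, where the products stay together as an ion pair. For the forward step the computation finds a barrier of 26.5 kcal/mol. The blind forecast of 24.0 kcal/mol for the barrier came out 2.5 kcal/mol too low. The path began from a single starting conformer.

Now the geometry. As a scale for the two bonds, the computation shows C9-Br5 of length 1.95 Å at the reactant end and N4-C9 measuring 1.52 Å at the end of the path. GFN2-xTB provided the bond orders, of Wiberg's kind. The transition state carries an N4-C9 bond order of 0.36 in the transition state and a C9-Br5 bond order of 0.52. The saddle point shows C9-Br5 measuring 2.50 Å at the transition state. The forecast of 2.52 Å for C9-Br5 came out 0.02 Å too long. The same structure has N4-C9 at 1.98 Å in the transition structure. The forecast of 2.02 Å for N4-C9 came out 0.04 Å too long. Though that figure was close, N4-C9 is less fully formed, by both length and bond order, than the forecaster's product-like description suggested. The potential was trained to match ωB97M-V/def2-TZVPD.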